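The bonds to be made and broken are named by the atom labels of `C1CC1[N+:6](=[CH2:8])[O-:3].COC[N:7]=[CH2:4]>>COC[N:7]1[O:3][N:6](C2CC2)[CH2:8][CH2:4]1`. As drawn, from left to right, this step is a 1,3-dipolar cycloaddition of a nitrone to an imine. This way round is one of two ways in which these two partners could add; calculation alone does not settle which way such partners take in an experiment. One partner is the nitrone: N6 carries a formal positive charge and three substituents, namely O3, which bears a formal negative charge, the methylene carbon C8, joined by a double bond, and a cyclopropyl group, attached through one carbon of its three-membered ring. The other partner is the imine: N7 is joined by a double bond to the methylene carbon C4 and by a single bond to a methoxymethyl group, whose carbon stands between N7 and the ether oxygen. C8 and C4 each carry two hydrogens. The new bond C8-C4 forms between these two methylene ends, and the new bond O3-N7 forms between the negatively charged oxygen and the imine nitrogen. In the same step C8-N6 drops to a single bond, and C4-N7 drops to a single bond. The product `COC[N:7]1[CH2:4][CH2:8][N:6](C2CC2)[O:3]1` is an uncharged, saturated five-membered ring with the sequence N7, O3, N6, C8, C4. The transition state of this step is exo. Nothing was optimised in a solvent model: the gas-phase geometries are kept, and the energy in such a model is computed on them as they are; as its zero a barrier has the separated molecules; all barriers rest on electronic energies from B3LYP-D3(BJ)/def2-SVP. This step has a barrier of 12.1 kcal/mol in the gas phase and one of 13.3 kcal/mol in a conductor-like polarizable continuum model of toluene; that makes a shift of +1.2 kcal/mol. With 63 steps of this class counted, the shifts centre on a median of +1.9 kcal/mol, with eight of ten inside +1.2 kcal/mol to +2.5 kcal/mol; this step is not one of the counted; it lies at the lower edge of that span; most steps with a note of their own were left out of such counts, and so was this one. Turning to a further step of this class, the estimate of the barrier in the conductor-like model of toluene is the value in the gas phase plus 1.9 kcal/mol; the margin on that is 0.7 kcal/mol, the farthest that the span runs from its median; the margin takes up the spread of the shift: how near a continuum model comes to a real solvent is another matter. Carried out on this step, the rule gives 12.1 kcal/mol plus 1.9 kcal/mol, that is 14.0 kcal/mol; in the conductor-like model of toluene the calculation finds 13.3 kcal/mol, a distance of 0.7 kcal/mol, inside the margin; the barrier in the gas phase, left as it is, lies 1.2 kcal/mol from the value computed in the conductor-like model of toluene.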